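You ask: how high is the barrier of this step, and which of the many numbers deserves that name?

Start with the drawing: `C1C[C:8](=[CH2:5])[C:4]1=[CH2:2].COC(=O)OC[CH:6]=[O:7]>>COC(=O)OC[C@@H:6]1[CH2:2][C:4]2=[C:8](CC2)[CH2:5][O:7]1`. C6 is the aldehyde carbon, double-bonded to O7, and it carries a methylene that leads to the carbonate group. C2 and C5 are methylene ends. C2 sits on C4 and C5 sits on C8, while C4 and C8 are neighbours in a four-membered ring.

As drawn, from left to right, this step is a hetero-Diels-Alder reaction of a diene with a heterodienophile.

Two bonds form, C2-C6 and C5-O7. C6-O7 drops to a single bond, as do C2-C4 and C8-C5, and C4-C8 rises to a double bond. The reacting atoms form a ring of six atoms at the endo transition state.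

The forecaster reasoned that the ring would lock the diene in the arrangement the reaction needs. That lock should help the barrier. The forecaster judged the aldehyde only weakly activated. The diene was expected to be neither strongly donating nor accepting. The forecaster concluded that such a pair would react only over a real barrier.

For the energy of the step, the forecaster argued that trading two pi bonds for two sigma bonds should release energy. It reasoned that the strong carbon-oxygen pi bond would make that release smaller than in an all-carbon case. It expected some cost from the new double bond inside the four-membered ring. The forecaster concluded that the step would be downhill on balance.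

Now the numbers. For the rest of this answer, unless something else is named, barriers are counted from the separated molecules and given in electronic energy, in the gas phase, at ωB97M-V/def2-TZVP//B3LYP-D3(BJ)/def2-SVP. The bare electronic climb comes to a barrier of 22.7 kcal/mol at ωB97M-V/def2-TZVP//B3LYP-D3(BJ)/def2-SVP in the gas phase, in electronic energy, above the separated molecules.

The blind forecast of 27.0 kcal/mol for the barrier in electronic energy above the separated molecules at ωB97M-V/def2-TZVP//B3LYP-D3(BJ)/def2-SVP in the gas phase was 4.3 kcal/mol too high.

Zero-point energy comes in next, with a barrier of 24.9 kcal/mol at ωB97M-V/def2-TZVP//B3LYP-D3(BJ)/def2-SVP in the gas phase, in electronic energy with zero-point energy, above the separated molecules. Enthalpy stands at a barrier of 24.1 kcal/mol at ωB97M-V/def2-TZVP//B3LYP-D3(BJ)/def2-SVP in the gas phase, in enthalpy, above the separated molecules. The harmonic free energy gives a barrier of 38.0 kcal/mol at ωB97M-V/def2-TZVP//B3LYP-D3(BJ)/def2-SVP in the gas phase, in free energy (harmonic, 1 atm), above the separated molecules. Treating the low modes after Grimme gives a barrier of 38.7 kcal/mol at ωB97M-V/def2-TZVP//B3LYP-D3(BJ)/def2-SVP in the gas phase, in free energy (low modes after Grimme, 1 atm), above the separated molecules.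

A standard state is the reference pressure or concentration to which a free energy is tied, and for dissolved species that reference is a fixed concentration of solute. With that change of reference the harmonic treatment gives a barrier of 36.1 kcal/mol at ωB97M-V/def2-TZVP//B3LYP-D3(BJ)/def2-SVP in the gas phase, in free energy (harmonic, 1 M), above the separated molecules. The Grimme treatment then comes to a barrier of 36.8 kcal/mol at ωB97M-V/def2-TZVP//B3LYP-D3(BJ)/def2-SVP in the gas phase, in free energy (low modes after Grimme, 1 M), above the separated molecules.

The count can also start elsewhere. The other zero is the complex of the two partners, the minimum at the reactant end of the path. From there the electronic climb is a barrier of 28.4 kcal/mol at ωB97M-V/def2-TZVP//B3LYP-D3(BJ)/def2-SVP in the gas phase, in electronic energy, above the complex of the two partners. The harmonic free energy from the same complex is a barrier of 32.7 kcal/mol at ωB97M-V/def2-TZVP//B3LYP-D3(BJ)/def2-SVP in the gas phase, in free energy (harmonic, 1 atm), above the complex of the two partners.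

As for the distance between the two zeros, counted from the complex of the two partners the barrier in electronic energy at B3LYP-D3(BJ)/def2-SVP in the gas phase is 8.4 kcal/mol higher than counted from the separated molecules. One caution: in a basis of this size each partner borrows the other's basis functions once the two are close, which lowers the complex and the transition state by a few kcal/mol against the separated molecules (basis-set superposition).

Where does the step lead? The path ends with a -18.1 kcal/mol reaction energy at ωB97M-V/def2-TZVP//B3LYP-D3(BJ)/def2-SVP in the gas phase, in electronic energy, between the minima at the two ends of the path. The same path also has a -15.0 kcal/mol reaction energy at B3LYP-D3(BJ)/def2-SVP in the gas phase, in electronic energy, between the minima at the two ends of the path. The two sides show a -24.7 kcal/mol reaction energy at ωB97M-V/def2-TZVP//B3LYP-D3(BJ)/def2-SVP in the gas phase, in electronic energy, between the separate, relaxed molecules of the two sides.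

The blind forecast of -20.0 kcal/mol for the reaction energy in electronic energy between the separate, relaxed molecules of the two sides at ωB97M-V/def2-TZVP//B3LYP-D3(BJ)/def2-SVP in the gas phase was 4.7 kcal/mol too high.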